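Look at `Fc1ccccc1[C:9]1=[CH:1][CH2:2][C:4](=[O:7])[CH2:5]1` with me and read the groups off the drawing. You see a five-membered ring. C4 is the carbonyl carbon, double-bonded to O7, and it sits between two methylene groups, C2 and C5. On the other side of the ring, C1 and C9 share the ring's double bond, and C9 carries the fluorophenyl group, with the fluorine on the position next to the point of attachment. C1 carries only a hydrogen.

Now the products: `[O+:7]#[C-:4]` and `Fc1ccccc1[C:9]([CH:1]=[CH2:2])=[CH2:5]`. Which atoms leave? C4 and O7 go out as carbon monoxide. For that, C2-C4 breaks and C5-C4 breaks, so the ring opens on both sides of the carbonyl carbon. What is left behind? An open chain of four carbons, with the aryl group still on C9. In it, C2-C1 rises to a double bond and C9-C5 rises to a double bond, while C1-C9 drops to a single bond; in the departing carbon monoxide, C4-O7 rises to a triple bond. You end with two terminal methylene ends, C2 and C5. The whole change, written out, is `Fc1ccccc1[C:9]1=[CH:1][CH2:2][C:4](=[O:7])[CH2:5]1>>[O+:7]#[C-:4].Fc1ccccc1[C:9]([CH:1]=[CH2:2])=[CH2:5]`.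

The saddle point of this step, and the minima on both sides of it, were optimised at B3LYP-D3(BJ)/def2-SVP in the gas phase. Every other level you will hear about is a single point on those structures.

What is open, then? How high is the barrier at the geometry's own level? What do the other levels give for it? And what does each give for the reaction energy? Before any energy, the convention: what follows is electronic energy at B3LYP-D3(BJ)/def2-SVP in the gas phase wherever nothing else is named, with each barrier counted from the reactant at its lowest located minimum.

Start with the barriers, all four levels in a row: the barrier in electronic energy above the reactant at its lowest located minimum in the gas phase, always with the saddle point and the minima on both sides as optimised at B3LYP-D3(BJ)/def2-SVP, comes to 55.6 kcal/mol at B3LYP-D3(BJ)/def2-SVP, 55.0 kcal/mol at B3LYP/6-31G(d), 62.7 kcal/mol at PBE0-D3(BJ)/def2-SVP and 63.5 kcal/mol at ωB97X-D/def2-SVP.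

Next, the reaction energies, in the same order. At the geometry's own level you get a 32.8 kcal/mol reaction energy in electronic energy between the separate, relaxed molecules of the two sides at B3LYP-D3(BJ)/def2-SVP in the gas phase. The second level yields a 30.0 kcal/mol reaction energy in electronic energy between the separate, relaxed molecules of the two sides at B3LYP/6-31G(d)//B3LYP-D3(BJ)/def2-SVP in the gas phase. Then comes a 43.2 kcal/mol reaction energy in electronic energy between the separate, relaxed molecules of the two sides at PBE0-D3(BJ)/def2-SVP//B3LYP-D3(BJ)/def2-SVP in the gas phase. The fourth level returns a 36.2 kcal/mol reaction energy in electronic energy between the separate, relaxed molecules of the two sides at ωB97X-D/def2-SVP//B3LYP-D3(BJ)/def2-SVP in the gas phase.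

Which way does each of the other levels shift the barrier against the geometry's own level, and by how much? Take them one by one. To begin, going from B3LYP-D3(BJ)/def2-SVP to B3LYP/6-31G(d)//B3LYP-D3(BJ)/def2-SVP, in electronic energy in the gas phase, moves the barrier, counted from the reactant at its lowest located minimum, by 0.7 kcal/mol, which counts as about the same. Then, going from B3LYP-D3(BJ)/def2-SVP to PBE0-D3(BJ)/def2-SVP//B3LYP-D3(BJ)/def2-SVP, in electronic energy in the gas phase, raises the barrier, counted from the reactant at its lowest located minimum, by 7.0 kcal/mol. And finally, going from B3LYP-D3(BJ)/def2-SVP to ωB97X-D/def2-SVP//B3LYP-D3(BJ)/def2-SVP, in electronic energy in the gas phase, raises the barrier, counted from the reactant at its lowest located minimum, by 7.9 kcal/mol. Outside that comparison, ωB97M-V/def2-TZVP, which benchmarks usually find more accurate, gives this step a barrier of 57.0 kcal/mol and a reaction energy of +26.5 kcal/mol on the same geometries.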